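`C1COC(/[CH:7]=[S+:3]/[O-:4])O1.FC(F)(F)[C:8]#[C:6]C(F)(F)F`

Five reacting atoms, C7, S3, O4, C6 and C8, make up the ring at the saddle point of this step: `C1COC(/[CH:7]=[S+:3]/[O-:4])O1.FC(F)(F)[C:8]#[C:6]C(F)(F)F>>FC(F)(F)[C:8]1=[C:6](C(F)(F)F)[O:4][S:3][C@@H:7]1C1OCCO1`. The step drawn here, read from left to right, is a 1,3-dipolar cycloaddition of a sulfine (a thiocarbonyl oxide) to an alkyne. What can be trusted from the drawing alone? C7 carries the ring with two oxygen atoms, and C8 and C6 each carry a trifluoromethyl group. C7-C8 is a new bond, and so is O4-C6. C7-S3 drops to a single bond. C8-C6 is drawn as a triple bond on the left and as a double bond on the right.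

The drawing holds no energy, and a barrier means little until its level is named. So what has to be known next is where the geometries come from. The saddle point and the minima on both sides were optimised at B3LYP-D3(BJ)/def2-SVP, and every other level here is a single point on those geometries. The level is B3LYP-D3(BJ)/def2-SVP in the gas phase and the energies are given in electronic energy, unless something else is named; a barrier is counted from the separated molecules.

How high is the step at the level of its own geometry? The calculation finds a 3.3 kcal/mol barrier in electronic energy above the separated molecules at B3LYP-D3(BJ)/def2-SVP in the gas phase. The two sides of the reaction stand apart by a -76.8 kcal/mol reaction energy in electronic energy between the separate, relaxed molecules of the two sides at B3LYP-D3(BJ)/def2-SVP in the gas phase.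

How much of that barrier belongs to the dispersion term? At B3LYP-D3(BJ)/def2-SVP, in electronic energy, the D3(BJ) dispersion term lowers the barrier, counted from the separated molecules, by 8.2 kcal/mol. The level with that term removed has an 11.5 kcal/mol barrier in electronic energy above the separated molecules at B3LYP/def2-SVP//B3LYP-D3(BJ)/def2-SVP in the gas phase. Its reaction energy comes out as a -68.0 kcal/mol reaction energy in electronic energy between the separate, relaxed molecules of the two sides at B3LYP/def2-SVP//B3LYP-D3(BJ)/def2-SVP in the gas phase.

What does another basis set do to the number? With the dispersion term still left off, the next level has an 11.9 kcal/mol barrier in electronic energy above the separated molecules at B3LYP/6-31G(d)//B3LYP-D3(BJ)/def2-SVP in the gas phase. In electronic energy in the gas phase, the change from B3LYP-D3(BJ)/def2-SVP to B3LYP/6-31G(d)//B3LYP-D3(BJ)/def2-SVP raises the barrier, counted from the separated molecules, by 8.5 kcal/mol. For the two sides, this level has a -65.4 kcal/mol reaction energy in electronic energy between the separate, relaxed molecules of the two sides at B3LYP/6-31G(d)//B3LYP-D3(BJ)/def2-SVP in the gas phase.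

And with the dispersion term restored on a third basis set? The calculation now has a 12.6 kcal/mol barrier in electronic energy above the separated molecules at B3LYP-D3(BJ)/def2-TZVP//B3LYP-D3(BJ)/def2-SVP in the gas phase. In electronic energy in the gas phase, the change from B3LYP-D3(BJ)/def2-SVP to B3LYP-D3(BJ)/def2-TZVP//B3LYP-D3(BJ)/def2-SVP raises the barrier, counted from the separated molecules, by 9.3 kcal/mol. The reaction energy here is a -55.1 kcal/mol reaction energy in electronic energy between the separate, relaxed molecules of the two sides at B3LYP-D3(BJ)/def2-TZVP//B3LYP-D3(BJ)/def2-SVP in the gas phase.

A sceptic still has to ask about a different functional on the original basis set. That level has a 3.1 kcal/mol barrier in electronic energy above the separated molecules at PBE0-D3(BJ)/def2-SVP//B3LYP-D3(BJ)/def2-SVP in the gas phase. In electronic energy in the gas phase, the change from B3LYP-D3(BJ)/def2-SVP to PBE0-D3(BJ)/def2-SVP//B3LYP-D3(BJ)/def2-SVP moves the barrier, counted from the separated molecules, by 0.2 kcal/mol, which counts as about the same. Its two sides stand apart by a -83.9 kcal/mol reaction energy in electronic energy between the separate, relaxed molecules of the two sides at PBE0-D3(BJ)/def2-SVP//B3LYP-D3(BJ)/def2-SVP in the gas phase.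

One level remains to be checked. It has a 13.6 kcal/mol barrier in electronic energy above the separated molecules at ωB97M-V/def2-TZVP//B3LYP-D3(BJ)/def2-SVP in the gas phase. In electronic energy in the gas phase, the change from B3LYP-D3(BJ)/def2-SVP to ωB97M-V/def2-TZVP//B3LYP-D3(BJ)/def2-SVP raises the barrier, counted from the separated molecules, by 10.2 kcal/mol. Its reaction energy is a -64.0 kcal/mol reaction energy in electronic energy between the separate, relaxed molecules of the two sides at ωB97M-V/def2-TZVP//B3LYP-D3(BJ)/def2-SVP in the gas phase.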